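A: Start with what is drawn. `C[N:5]([CH2:9][CH:7]=[CH2:3])[C:1](c1ccccn1)=[CH2:4]` has a 2-pyridyl group on C1, and `C[N:5]([CH2:9][CH:7]=[CH2:3])[C:1](c1ccc(C#N)cc1)=[CH2:4]` has a 4-cyanophenyl group on that carbon. The rest is alike in the two: N5 bears a methyl group and an allyl group, and C1 is double-bonded to the methylene end C4.

B: And inside those two groups?

A: In the 2-pyridyl group the ring nitrogen is bonded to the ring carbon that holds C1. In the 4-cyanophenyl group the cyano group stands opposite that ring carbon, further off.

B: What happens to the atoms around C1?

A: For the 2-pyridyl member the step is `C[N:5]([CH2:9][CH:7]=[CH2:3])[C:1](c1ccccn1)=[CH2:4]>>C/[N:5]=[C:1](\c1ccccn1)[CH2:4][CH2:3][CH:7]=[CH2:9]`, and the 4-cyanophenyl member does the same with its own group. C4-C3 forms and N5-C9 breaks. C1-N5 and C7-C9 rise to double bonds and C4-C1 and C3-C7 drop to single bonds. The reacting atoms make a ring of six atoms, a chair at the transition state. The varied group stands on C1, next to C4 and N5.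

B: What would one expect from the structures alone?

A: The forecaster reasoned that both groups would pull density from C1 and help the imine character growing there. It thought the adjacent ring nitrogen would be the more immediate pull and a better acceptor. In the reactant, the lone pair of that ring nitrogen should repel the N5 lone pair and raise the energy. That penalty should ease at the transition state as the N5 lone pair turns away. The forecaster expected a lower barrier for the 2-pyridyl member and also put a figure on the gap between the two. Energies are given in electronic energy at ωB97M-V/def2-TZVP//B3LYP-D3(BJ)/def2-SVP in the gas phase and a barrier is counted from the reactant at its lowest located minimum, unless something else is named. On the ordering of the two members: the blind forecast that the 2-pyridyl member would have the lower barrier holds: the barrier in electronic energy above the reactant at its lowest located minimum at ωB97M-V/def2-TZVP//B3LYP-D3(BJ)/def2-SVP in the gas phase for the 2-pyridyl member, 38.5 kcal/mol, is lower than that for the 4-cyanophenyl member, 41.5 kcal/mol. The blind forecast of 1.5 kcal/mol for the gap by which the 2-pyridyl member would lie below the other, both barriers taken in electronic energy above the reactant at its lowest located minimum at ωB97M-V/def2-TZVP//B3LYP-D3(BJ)/def2-SVP in the gas phase, came out 1.5 kcal/mol too small, which counts as a hit. Computed from one member to the other, the barrier in electronic energy above the reactant at its lowest located minimum at ωB97M-V/def2-TZVP//B3LYP-D3(BJ)/def2-SVP in the gas phase of the 4-cyanophenyl member lies 3.0 kcal/mol above that of the 2-pyridyl member.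

B: N5 and C4 are both bonded to C1. What do N5-C9 and C4-C3 do at each transition state?

A: By bond order is meant the Wiberg bond order in the IAO basis, at B3LYP-D3(BJ)/def2-SVP. At the transition state of the 2-pyridyl member, N5-C9 and C4-C3 are about equally far along. At the transition state of the 4-cyanophenyl member, N5-C9 and C4-C3 are about equally far along.

B: And set side by side, with the distances?

A: In the optimised structures, the two members are about the same in the C4-C3 distance, the N5-C9 distance, the share of its change in bond order that C4-C3 has made and the share of its change in bond order that N5-C9 has made, all at the transition state.

B: Where does the saddle point sit on the path?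

A: The calculation places it this way: the transition state is central in both members.

B: Where does the step end?

A: As computed, the reaction energy in electronic energy between the reactant and the product, each at its lowest located minimum at ωB97M-V/def2-TZVP//B3LYP-D3(BJ)/def2-SVP in the gas phase for the 2-pyridyl member, -6.6 kcal/mol, and that for the 4-cyanophenyl member, -6.6 kcal/mol, are about the same.

B: And with the energies taken at the geometry's own method?

A: There, the barrier in electronic energy above the reactant at its lowest located minimum at B3LYP-D3(BJ)/def2-SVP in the gas phase for the 2-pyridyl member, 34.1 kcal/mol, is lower than that for the 4-cyanophenyl member, 37.3 kcal/mol.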